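Notes on one rearrangement, for later use. What the forecaster could see: the structures, the bonds that change, the level, the medium and the question asked. What it could not see: any number from the calculation. I start where it started, with the drawing.

The step as drawn: `CO[C:1](=[CH2:7])[O:4][CH2:8]/[CH:2]=[CH:3]/c1ccc(F)cc1>>CO[C:1]([CH2:7][C@H:3](c1ccc(F)cc1)[CH:2]=[CH2:8])=[O:4]`.

The step drawn here, read from left to right, is a Claisen-type [3,3]-sigmatropic rearrangement of an allyl vinyl or allyl aryl ether, sulfide or amine.

On the left, C1 carries the methoxy group, is double-bonded to C7 and single-bonded to O4. O4 is joined to C8, a methylene carbon, and C8 is joined to C2. C2 is double-bonded to C3, and C3 bears the para-fluorophenyl ring. C7 is a terminal methylene. One bond forms, C7-C3, and one breaks, O4-C8. C1-O4 rises to a double bond and C8-C2 rises to a double bond. C7-C1 drops to a single bond and C2-C3 drops to a single bond. On the right, C1 has become the carbon of an ester group, with O4 as its carbonyl oxygen and the methoxy group kept. C7 is now a methylene between C1 and C3. C3 holds a hydrogen, the aryl ring and a vinyl group made of C2 and C8, and it is a stereocentre as drawn.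

Now the forecaster's line of thought. The forecaster reasoned that the methoxy group on C1 would push density into C7. It reasoned that this push should lower the barrier below that of a bare allyl vinyl ether. The forecaster assumed a chair arrangement, and it guessed a figure for the barrier from that. The forecaster expected an open C7-C3 contact between the nucleophilic C7 and the aryl-bearing C3. It expected O4-C8 to be stretched but still unsevered. The forecaster concluded that the transition state should be central.

Now for the calculation and the height of the step: unless something else is named, barriers are counted from the reactant at its lowest located minimum and given in free energy (low modes after Grimme, 1 M), in the gas phase, at ωB97M-V/def2-TZVP//B3LYP-D3(BJ)/def2-SVP. A continuum around the molecule makes a quick first check. At B3LYP-D3(BJ)/def2-SVP, in electronic energy, a conductor-like polarizable continuum model of acetonitrile in place of the gas phase moves the barrier, counted from the reactant at its lowest located minimum, by 0.7 kcal/mol: the two values count as about the same. A second medium gets the same treatment: at B3LYP-D3(BJ)/def2-SVP, in electronic energy, a conductor-like polarizable continuum model of toluene in place of the gas phase moves the barrier, counted from the reactant at its lowest located minimum, by 0.4 kcal/mol: the two values count as about the same. Back to the gas phase and free energy, now across the functionals. The barrier in free energy (low modes after Grimme, 1 M) above the reactant at its lowest located minimum in the gas phase, always with the saddle point and the minima on both sides as optimised at B3LYP-D3(BJ)/def2-SVP, comes to 17.9 kcal/mol at B3LYP-D3(BJ)/def2-SVP, 24.0 kcal/mol at M06-2X/6-31G(d), 24.7 kcal/mol at M06-2X/def2-TZVP, 21.9 kcal/mol at ωB97X-D/6-311+G(d,p) and 23.1 kcal/mol at ωB97M-V/def2-TZVP. The blind forecast of 26.0 kcal/mol for the barrier in free energy (low modes after Grimme, 1 M) above the reactant at its lowest located minimum at ωB97M-V/def2-TZVP//B3LYP-D3(BJ)/def2-SVP in the gas phase lies 2.9 kcal/mol over the calculated value. The far end of the path comes next, with a reaction energy that comes to -34.2 kcal/mol between the reactant and the product, each at its lowest located minimum, in free energy (low modes after Grimme, 1 M) at ωB97M-V/def2-TZVP//B3LYP-D3(BJ)/def2-SVP in the gas phase.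

Now the saddle point itself, which the calculation describes with a single imaginary frequency of 398i cm-1. Over that motion, of the stretching of the two forming and breaking bonds in the imaginary mode, O4-C8 makes up 67%.

Take the forming bond. The optimised product has a C7-C3 distance of 1.55 Å at the product end of the path, and the saddle point has a C7-C3 distance of 2.52 Å at the transition state. The forecast of 2.35 Å for C7-C3 is 0.17 Å shorter than the calculated value.

The breaking bond is the other half of the motion. The path starts with an O4-C8 distance of 1.44 Å at the reactant end of the path and passes through an O4-C8 distance of 1.91 Å at the transition state. The forecast of 2.05 Å for O4-C8 is 0.14 Å longer than the calculated value and counts as a hit.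

A note on terms for what comes next: by bond order is meant the Wiberg bond order in the IAO basis, by charge the IAO charge, at B3LYP-D3(BJ)/def2-SVP. The two bonds in play carry a C7-C3 bond order of 0.23 at the transition state and an O4-C8 bond order of 0.44. The carbonyl side and the vinyl side of the ring carry a C1-O4 bond order of 1.33 and a C8-C2 bond order of 1.37. The two former double bonds carry a C7-C1 bond order of 1.49 and a C2-C3 bond order of 1.51.

The charges at the two ends of the breaking bond are worth writing down as pairs. O4 goes from a charge of -0.37 e on O4 at the reactant end of the path to a charge of -0.44 e on O4 at the transition state. C8 goes from a charge of -0.04 e on C8 at the reactant end of the path to a charge of -0.12 e on C8 at the transition state.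

Counted as progress, C7-C3 has covered 23% of the way to its product bond order, and O4-C8 has covered 51% of the way to its product bond order. On average the two forming and breaking bonds stand at 37% of their change in bond order. O4-C8 is further along than C7-C3 at the transition state, and the saddle point has a synchronicity of 0.62 at the transition state. Along the path O4-C8 changes before C7-C3, and along the path the bonds change in one stage.

That leaves the position of the saddle point along the path. The blind forecast that the transition state would be central does not hold: the transition state is early.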